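`[CH:8]#[N+:6][CH2-:4].COC(=O)[CH:3]=[CH2:9]`

What does swapping the hydrogen on C8 for an ethyl group do to the barrier of this ring closure?

Start with what the drawing tells us. The hydrogen member is `[CH:8]#[N+:6][CH2-:4].COC(=O)[CH:3]=[CH2:9]>>COC(=O)[C@H:3]1[CH2:4][N:6]=[CH:8][CH2:9]1`. C8 carries a single hydrogen and is joined through N6 to the methylene end C4. In the partner `COC(=O)[CH:3]=[CH2:9]`, C3 bears the ester group and C9 is the methylene end. Two bonds form, C8-C9 and C4-C3. The product `COC(=O)[C@@H]1CC=NC1` has a five-membered ring. The ethyl member starts from `CC[C:8]#[N+:6][CH2-:4]`, and everything else stays as it was. The one change sits directly on C8, an atom that takes up a new bond.

Before any number, let us follow what a forecaster reasoned from these structures alone. The forecaster reasoned that the ethyl group would push electron density into C8. That donation should help the interaction with the partner. The forecaster judged two other effects to be larger. The same donation would already stabilise the separated ethyl molecule before the ring starts to close. C8 would also have to bend as it bonds to C9, and the ethyl group would have to swing aside at a cost in distortion. The forecaster expected neither cost in the hydrogen member. It concluded that the hydrogen member would have the lower barrier, and it guessed a size for the gap.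

What follows is electronic energy at ωB97M-V/def2-TZVP on geometries from B3LYP-D3(BJ)/def2-SVP in the gas phase, with each barrier counted from the separated molecules, wherever nothing else is named. The blind forecast that the hydrogen member would have the lower barrier does not hold: the barrier in electronic energy above the separated molecules at ωB97M-V/def2-TZVP//B3LYP-D3(BJ)/def2-SVP in the gas phase for the hydrogen member, 0.4 kcal/mol, is higher than that for the ethyl member, -1.6 kcal/mol. On the size of the difference, the blind forecast of 1.5 kcal/mol for the gap by which the hydrogen member would lie below the other, both barriers taken in electronic energy above the separated molecules at ωB97M-V/def2-TZVP//B3LYP-D3(BJ)/def2-SVP in the gas phase, came out 3.5 kcal/mol too large. Going from the hydrogen member to the ethyl member, the barrier in electronic energy above the separated molecules at ωB97M-V/def2-TZVP//B3LYP-D3(BJ)/def2-SVP in the gas phase of the ethyl member lies 2.0 kcal/mol below that of the hydrogen member.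

Now let us look at the two transition states. The bond orders are of Wiberg's kind, in the IAO basis and the charges are IAO charges, at B3LYP-D3(BJ)/def2-SVP. In the calculation, the transition state is early in both members.

The ethyl group stands on C8. The bond to ask about next is C8-C9. C8-C9 at the transition state of the hydrogen member, 2.32 Å, is shorter than that bond at the transition state of the ethyl member, 2.38 Å. Then take the other new bond, C4-C3. C4-C3 at the transition state of the ethyl member, 2.77 Å, is longer than that bond at the transition state of the hydrogen member, 2.68 Å. Inside each member the two forming bonds can also be set beside each other: C4-C3 at the transition state of the hydrogen member, 2.68 Å, is longer than C8-C9, 2.32 Å, and C4-C3 at the transition state of the ethyl member, 2.77 Å, is longer than C8-C9, 2.38 Å.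

Now the charges on the reacting carbons, taking C8 for a start. The charge on C8 at the transition state of the ethyl member, 0.06 e, is more positive than that at the transition state of the hydrogen member, -0.09 e. At the methylene end, the charge on C4 at the transition state of the ethyl member, -0.25 e, is more negative than that at the transition state of the hydrogen member, -0.22 e. For the two reacting carbons of the partner, the two members are about the same in the charge on C9 and the charge on C3, all at the transition state.

The step ends at the ring product, and the reaction energy in electronic energy between the separate, relaxed molecules of the two sides at ωB97M-V/def2-TZVP//B3LYP-D3(BJ)/def2-SVP in the gas phase for the ethyl member, -78.8 kcal/mol, is lower than that for the hydrogen member, -76.4 kcal/mol.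

And the C4-C3 distance at the transition state, how does it go with the barrier?

In this pair the lower barrier in electronic energy above the separated molecules at ωB97M-V/def2-TZVP//B3LYP-D3(BJ)/def2-SVP in the gas phase goes with the longer C4-C3 distance at the transition state.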